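To read `CO[B:1](OC)[CH2:3][C:9]#[CH:7].CC(C)(F)[CH:4]=[O:2]>>CO[B:1](OC)[O:2][C@H:4](C(C)(C)F)[CH:7]=[C:9]=[CH2:3]`, start with the bonds that have to be made and broken: C7-C4 and B1-O2 are new on the product side, and C3-B1 is gone. The step drawn here, read from left to right, is a propargylboration of an aldehyde, in which the far end of the triple bond takes the carbonyl carbon over a ring of six. In the boron partner `[CH:7]#[C:9][CH2:3][B:1](OC)OC`, B1 carries two methoxy groups and a propargyl chain: the methylene carbon C3 is joined to C9, and C9 is triply bonded to the terminal carbon C7, which bears one hydrogen. The aldehyde `CC(C)(F)[CH:4]=[O:2]` has its carbonyl carbon C4, with one hydrogen, doubly bonded to O2; next to C4 stands a carbon with one fluorine and two methyl groups. The two molecules become one, `[CH2:3]=[C:9]=[CH:7][C@H:4]([O:2][B:1](OC)OC)C(C)(C)F`. C7 is bonded to C4 there, and B1 passes from C3 to O2. O2-C4 drops to a single bond, C9-C3 rises to a double bond, and C7-C9 is a double bond on this side. C7, C9 and C3 form an allene with a methylene end at C3. C4 is a stereocentre as drawn, bearing hydrogen, O2, C7 and the fluorinated carbon. B1 has three oxygens around it on the product side. The geometries come from B3LYP-D3(BJ)/def2-SVP and stay the same at both levels; a reaction energy is the difference between the separate, relaxed molecules of the two sides; all energies are electronic energies in the gas phase. This step's reaction energy is -51.5 kcal/mol at B3LYP-D3(BJ)/def2-SVP and -47.0 kcal/mol at ωB97M-V/def2-TZVP: a shift of +4.5 kcal/mol. Among the 34 steps counted for this class, the shift has a median of +3.8 kcal/mol, eight of ten from +2.9 kcal/mol to +4.7 kcal/mol; among those counted, this step lies inside that span. With a further step of this class in hand, the class's rule gives its reaction energy at ωB97M-V/def2-TZVP as the one at B3LYP-D3(BJ)/def2-SVP plus 3.8 kcal/mol; the margin is 0.9 kcal/mol, that span's farthest reach from its median; that margin is on the change of level alone. This step by the rule: -51.5 kcal/mol plus 3.8 kcal/mol comes to -47.7 kcal/mol; at ωB97M-V/def2-TZVP the calculation gives -47.0 kcal/mol, 0.7 kcal/mol away, inside the margin.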